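Which bonds have to be made and broken in `Clc1ccc([N:9]=[C:10]=[N:5]c2ccc(Cl)cc2)cc1.[O:3]=[CH:4][OH:7]>>Clc1ccc([NH:9]/[C:10](=[N:5]/c2ccc(Cl)cc2)[O:3][CH:4]=[O:7])cc1`? N9-H7 and C10-O3 form, and O7-H7 breaks. As drawn, from left to right, this step is an addition of a carboxylic acid to a carbodiimide over a ring of six, giving the O-acylisourea. Now read the drawing atom by atom with me. H7 leaves O7 of the acid and ends on N9 of the other partner, and O3, the doubly bonded oxygen of the acid, ends on C10. What happens to the bonds around them? N9-C10 drops to a single bond. O3-C4 drops to a single bond, and C4-O7 rises to a double bond. In the product, C10 has three neighbours: N5, N9 and O3.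

So you know what has to change. Now take the saddle point of this step. How high does it stand? In which kind of energy do you count, and from which zero? Does the number change with either choice? Let us go through them one at a time.

The setting, unless another is named: electronic energy, ωB97M-V/def2-TZVP//B3LYP-D3(BJ)/def2-SVP, the gas phase, with a barrier measured from the separated molecules. The saddle point of the step has a barrier that comes to 8.9 kcal/mol in electronic energy above the separated molecules at ωB97M-V/def2-TZVP//B3LYP-D3(BJ)/def2-SVP in the gas phase. That is our reference number.

What about zero-point motion? With it, the calculation arrives at a barrier that comes to 7.7 kcal/mol in electronic energy with zero-point energy above the separated molecules at ωB97M-V/def2-TZVP//B3LYP-D3(BJ)/def2-SVP in the gas phase. The enthalpy of activation is the difference in enthalpy between the transition state and the starting molecules, which takes in the zero-point and thermal terms. For this step you get a barrier that comes to 7.2 kcal/mol in enthalpy above the separated molecules at ωB97M-V/def2-TZVP//B3LYP-D3(BJ)/def2-SVP in the gas phase.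

Now go on to free energy, treating every mode as harmonic. The saddle point then has a barrier that comes to 19.8 kcal/mol in free energy (harmonic, 1 atm) above the separated molecules at ωB97M-V/def2-TZVP//B3LYP-D3(BJ)/def2-SVP in the gas phase. And the low modes? Treated after Grimme, they give a barrier that comes to 20.2 kcal/mol in free energy (low modes after Grimme, 1 atm) above the separated molecules at ωB97M-V/def2-TZVP//B3LYP-D3(BJ)/def2-SVP in the gas phase. Does the standard state count as well? Look at the harmonic case again, this time at the molar standard state, and you find a barrier that comes to 17.9 kcal/mol in free energy (harmonic, 1 M) above the separated molecules at ωB97M-V/def2-TZVP//B3LYP-D3(BJ)/def2-SVP in the gas phase. The Grimme treatment at that standard state brings a barrier that comes to 18.3 kcal/mol in free energy (low modes after Grimme, 1 M) above the separated molecules at ωB97M-V/def2-TZVP//B3LYP-D3(BJ)/def2-SVP in the gas phase.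

Up to here, every number has had the separated molecules as its zero. From where else can you count? The two partners also form a complex, and that minimum is a zero of its own. Counted from there, the step has a barrier that comes to 17.9 kcal/mol in electronic energy above the complex of the two partners at ωB97M-V/def2-TZVP//B3LYP-D3(BJ)/def2-SVP in the gas phase. The harmonic free energy at the molar standard state gives a barrier that comes to 16.7 kcal/mol in free energy (harmonic, 1 M) above the complex of the two partners at ωB97M-V/def2-TZVP//B3LYP-D3(BJ)/def2-SVP in the gas phase. How far apart do the two zeros lie? Counted from the complex of the two partners the barrier in electronic energy at B3LYP-D3(BJ)/def2-SVP in the gas phase is 13.8 kcal/mol higher than counted from the separated molecules. Keep basis-set superposition in mind: with a double-zeta basis, partners that sit close use each other's basis functions, so the complex and the saddle point both come out a few kcal/mol too low relative to the separated molecules.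

Where does the step lead? Its end is `[O:7]=[CH:4][O:3]/[C:10](=[N:5]\c1ccc(Cl)cc1)[NH:9]c1ccc(Cl)cc1`, with the former H7 on N9 and O3 on C10. How does that end compare with the start of the path?

The step has a -4.8 kcal/mol reaction energy in electronic energy between the minima at the two ends of the path at B3LYP-D3(BJ)/def2-SVP in the gas phase. The step shows a -6.5 kcal/mol reaction energy in electronic energy between the minima at the two ends of the path at ωB97M-V/def2-TZVP//B3LYP-D3(BJ)/def2-SVP in the gas phase.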